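`CO[B:9](OC)[CH2:2]/[CH:8]=[CH:7]/Cl.FC(F)C[CH:6]=[O:1]`

Bonds to make: C7-C6 and B9-O1; bond to break: C2-B9, all in this drawing: `CO[B:9](OC)[CH2:2]/[CH:8]=[CH:7]/Cl.FC(F)C[CH:6]=[O:1]>>CO[B:9](OC)[O:1][C@@H:6](CC(F)F)[C@H:7](Cl)[CH:8]=[CH2:2]`.

As drawn, from left to right, this step is an allylboration of an aldehyde.

Left of the arrow stand two molecules. The first, `CO[B:9]([CH2:2]/[CH:8]=[CH:7]/Cl)OC`, is a dimethyl boronic ester: B9 bears two methoxy groups, and its bond to the chain runs through the methylene carbon C2. Next along the chain comes the double bond between C8 and C7, and C7 at its end carries a chlorine, drawn trans to C2 across that double bond. The second, `[O:1]=[CH:6]CC(F)F`, is an aldehyde: C6 is the carbonyl carbon, O1 the carbonyl oxygen, and a difluoroethyl group sits on C6.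

Right of the arrow stands `[CH2:2]=[CH:8][C@@H:7](Cl)[C@H:6](CC(F)F)[O:1][B:9](OC)OC`, a borate ester in which O1 is the new link to B9. Both new bonds join the two partners: C7-C6 is a new carbon-carbon bond and B9-O1 a new boron-oxygen bond. Note which carbon of the chain does the joining: C7, the chlorine-bearing end, at the opposite end of the chain from C2. C2 loses boron and ends as the terminal methylene of a vinyl group on C7. C8-C2 rises to a double bond, and C7-C8 drops to a single bond. O1-C6 drops to a single bond as well. In the product, chlorine and O1 stand on neighbouring carbons, C7 and C6. Neither carbon is a stereocentre in the reactants; both are drawn with a fixed configuration in the product.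

For both reaction energies the reactant side's energy is taken off the product side's: a difference between the separate, relaxed molecules of the two sides; geometries, harmonic frequencies and energies are all computed at B3LYP-D3(BJ)/def2-SVP in the gas phase; throughout this class two molecules become one; free energies are for ideal gases at 298.15 K, each species at 1 atm.

This step's reaction energy: -49.1 kcal/mol in electronic energy, -31.7 kcal/mol in free energy; the correction is +17.4 kcal/mol.

By itself the entropy term is +14.0 kcal/mol: of two molecules' translation and rotation only one molecule's is left in the product; beside the entropy term stands +3.4 kcal/mol of zero-point energy and thermal enthalpy.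

Class aside, over 22,021 computed steps in which two molecules become one, none larger than 28 non-hydrogen atoms, the corrections have their median at +18.1 kcal/mol; +16.1 kcal/mol to +19.7 kcal/mol holds four in five; a step of an unknown class can go by this: add 18.1 kcal/mol to its electronic reaction energy, give or take 2.0 kcal/mol. That margin comes from the classes counted, most of them cycloadditions, and does not hold for every class: many steps that join two molecules add only about 15 kcal/mol.

Within the class, over 98 counted steps, the correction has its median at +16.9 kcal/mol; +15.9 kcal/mol to +18.5 kcal/mol holds four of five; this step's own correction lies inside that range.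

On a further step of the class the estimate of the reaction energy in free energy is its electronic reaction energy plus 16.9 kcal/mol, give or take 1.6 kcal/mol, that range's farthest reach from its median; both margins are on the correction between the two kinds of energy, neither on the level's own error.

On this step, by the count of molecules alone, -49.1 kcal/mol plus 18.1 kcal/mol gives -31.0 kcal/mol, 0.7 kcal/mol from the computed -31.7 kcal/mol: inside the count's margin of 2.0 kcal/mol.

The class's rule, worked likewise: -49.1 kcal/mol plus 16.9 kcal/mol gives -32.2 kcal/mol, 0.5 kcal/mol from the computed -31.7 kcal/mol, inside the class's margin of 1.6 kcal/mol; the nearer estimate is the class's.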